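The groups on the ring are the place to begin, and the drawing has them all: `COC[c:2]1[n:5][s:1][c:4](=O)[o:6]1>>COC[C:2]#[N+:5][S-:1].O=[C:4]=[O:6]` On the left stands a five-membered ring of one sulfur, one nitrogen, one oxygen and two carbons. C2 carries a methoxymethyl group, so a methylene sits right next to the ring and the ether oxygen stands one atom beyond it. C4 carries the carbonyl oxygen outside the ring, and its ring neighbours are S1 and O6. The ring neighbours of C2 are N5 and O6. S1, N5 and O6 carry no groups at all.

On the right stand two molecules. One is carbon dioxide, built from C4, O6 and the carbonyl oxygen. The other is a nitrile sulfide, an open chain in which C2 is triply bonded to N5 and N5 is bonded to S1, with a plus charge on N5 and a minus charge on S1. The methoxymethyl group stays on C2 in that chain.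

So the ring is cut in two places, S1-C4 and C2-O6, one at each end of the piece made up of C4 and O6. That piece leaves with the carbonyl oxygen as carbon dioxide, and C2, N5 and S1 remain as a string of three atoms. Sulfur and nitrogen stay joined as drawn. Both cuts belong to one reaction step, with one saddle point between the ring and the two fragments. For anyone planning to use this ring as a source of the nitrile sulfide, the height of that saddle point is the number to have. What does it cost to get there?

No structure was relaxed in a solvent: each number there rests on single points at the gas-phase geometries and is set against the gas phase; energies are electronic, at B3LYP-D3(BJ)/def2-SVP, the barrier counted from the minimum at the reactant end of the path; 0.5 kcal/mol or less counts as about the same. For the loss of carbon dioxide from this ring the calculation gives a barrier of 34.5 kcal/mol in the gas phase. In acetonitrile the conductor-like model lowers the barrier by 1.3 kcal/mol and SMD lowers it by 2.0 kcal/mol. In toluene the conductor-like model lowers the barrier by 0.6 kcal/mol and SMD lowers it by 1.2 kcal/mol. Acetonitrile leaves the barrier 0.7 kcal/mol below where toluene leaves it, both in the conductor-like model. Charges are IAO charges. The labelled atoms are the ring atoms as drawn, S1, C2, N5, C4 and O6, and at them S1-C4 and C2-O6 break, C4-O6 rises to a double bond and C2-N5 rises to a triple bond. At the transition state the labelled atoms bear 0.24 e less charge, signs aside, than at the reactant end of the path. Take 100 steps computed alike whose labelled atoms bear over 0.10 e less charge, signs aside, at the transition state: acetonitrile in the conductor-like model lowers the barrier in 31 of them, leaves it about the same in 35 and raises it in 34; this step is among the 31 with the lower barrier; in SMD acetonitrile lowers this step's barrier. For steps of this kind the more reliable ωB97M-V/def2-TZVP puts the gas-phase barrier about 8 kcal/mol higher than B3LYP-D3(BJ)/def2-SVP does, which would make it about 42 kcal/mol for this step.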